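The reactant `C=[CH:9][N:1](N)[C:6](C)=O` gathers three groups on one nitrogen. N1 bears a vinyl group through C9, an amino group, and an acetyl group through the carbonyl carbon C6. C9 carries the hydrogen H9 and is doubly bonded to a terminal methylene carbon; C6 carries a methyl group and the carbonyl oxygen. The products are `C[CH:6]=O` and `C=[C:9]=[N:1]N`. Setting the two sides next to each other gives the bookkeeping. C6-H9 forms, C9-H9 breaks, and N1-C6 breaks. N1-C9, drawn single in the reactant, rises to a double bond in the cumulated product. H9, C9, N1 and C6 are the reacting atoms, so the transition state holds a ring of four atoms.

What would one expect of such a step from the structures alone? The forecaster reasoned that a four-membered arrangement forces the hydrogen to bridge two carbons held at an awkward angle. It reasoned that a trigonal carbonyl carbon should accept a hydrogen poorly from that direction, so that the new bond to C6 would still be weak and long at the saddle point. The forecaster argued that the conjugation between N1 and the carbonyl group would have to be given up when the amide bond stretches, and it thought this would add to the cost. The amino and vinyl groups were expected to help the nitrogen in its new cumulated setting, but the forecaster judged that this help could not offset the price of the small ring. The forecaster expected the barrier to lie in the range of thermal four-centre hydrogen shifts. For the geometry, the forecaster pictured the heavy-atom cleavage as further advanced than the hydrogen delivery, with the amide bond expected to be stretched beyond its usual length.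

The geometry of the saddle point comes next. The calculation gives lengths of 1.31 Å for C6-H9 and 1.44 Å for C9-H9 and 1.91 Å for N1-C6 at the transition state. On the forming bond to hydrogen, the forecast of 1.35 Å for C6-H9 came out 0.04 Å too long, which counts as a hit. On the breaking amide bond, the forecast of 1.90 Å for N1-C6 came out 0.01 Å too short, which counts as a hit.

Lengths of different kinds of bond are awkward to set against each other, and bond orders offer a common scale. For what follows, the bond orders are of Wiberg's kind, in the IAO basis and the charges are IAO charges, at B3LYP-D3(BJ)/def2-SVP on the data set's geometries. The calculation gives a bond order of 0.48 for C6-H9 at the transition state, a bond order of 0.34 for C9-H9 and a bond order of 0.42 for N1-C6. Expressed as shares of each bond's own change, C9-H9 has made 63% of its change in bond order, and N1-C6 has made 63% of its change in bond order. For the two breaking bonds, at the transition state, C9-H9 and N1-C6 are about equally far along. For the forming bond, C6-H9 has made 53% of its change in bond order at the transition state. On the amide bond against the hydrogen delivery: the blind forecast that N1-C6 would be further along than C6-H9 at the transition state has the numbers leaning in its favour: they put N1-C6 ahead, though not by enough on every measure for a firm call. The fourth edge of the ring shows a bond order of 1.35 for N1-C9 at the transition state. On where the saddle point stands between the two sides, on average the three forming and breaking bonds stand at 60% of their change in bond order, and this is a central transition state.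

How high does this four-membered arrangement lie? A word on conventions is needed here: barriers are counted from the reactant as the data set optimised it on its own; unless something else is named they are given in electronic energy, in the gas phase, at B3LYP-D3/TZVP. The energies are the RGD1 data set's own, at B3LYP-D3/TZVP; the set assigned the saddle point to this reaction with a trained classifier and reports no path followed from it at a DFT level; bond orders and charges are ours, at B3LYP-D3(BJ)/def2-SVP on the data set's geometries. The calculation gives a barrier of 91.9 kcal/mol in electronic energy at B3LYP-D3/TZVP in the gas phase (above the reactant as the data set optimised it on its own). On the height, the blind forecast of 57.0 kcal/mol for the barrier in electronic energy at B3LYP-D3/TZVP in the gas phase (above the reactant as the data set optimised it on its own) came out 34.9 kcal/mol too low. For the two sides of the equation the calculation gives a reaction energy of 40.7 kcal/mol in electronic energy at B3LYP-D3/TZVP in the gas phase (between the molecules of the two sides, each as the data set optimised it on its own). For the recombination of the two products the calculation gives a reverse barrier of 51.1 kcal/mol in electronic energy at B3LYP-D3/TZVP in the gas phase (above the separate products, each as the data set optimised it on its own).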